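The difluoromethyl member: `C[C:10]([CH3:4])=[CH:6][CH-:5][N+:2]#[C:1]C(F)F>>C[C:10](=[CH2:4])/[CH:6]=[CH:5]\[N:2]=[CH:1]\C(F)F`

The cyano member: `C[C:10]([CH3:4])=[CH:6][CH-:5][N+:2]#[C:1]C#N>>C[C:10](=[CH2:4])/[CH:6]=[CH:5]\[N:2]=[CH:1]\C#N`

The two reactions shown share their class: either one, taken from left to right as drawn, is a [1,6] shift of hydrogen from a methyl group, cis to the dipole on the far carbon of the vinyl group, to the nitrile carbon of a C-vinyl nitrile ylide, giving a 2-azatriene.

Same in both reactions: the carbon skeleton of the chain and the set of bond changes. On the left-hand side, N2 carries the positive formal charge and C5, its neighbour in the chain, the negative one. C1 is the nitrile carbon, bonded to N2 by a triple bond. C5 is joined to C6, and C6 is double-bonded to C10. C10 bears two methyl groups, and one of them is C4, which holds H4. On the right-hand side neither formal charge is left. The new bond is H4-C1, and H4-C4 is gone. C4-C10 rises to a double bond, and C6-C5 rises to a double bond as well. C10-C6 drops to a single bond. The carbon-nitrogen triple bond at the nitrile carbon has become a double bond. The one group that is changed stands on C1: a difluoromethyl group in the difluoromethyl member, a cyano group in the cyano member. On both sides of both reactions it sits directly on C1, an atom whose bonds change, and C4 lies at the other end of the chain.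

Both reaction energies are defined alike: the difference between the reactant and the product, each at its lowest located minimum, with the left-hand side subtracted; only the kind of energy changes; level and medium stay B3LYP-D3(BJ)/def2-SVP and the gas phase; a difference of 1.0 kcal/mol or less is too close to call; above that, the lower reaction energy is the more negative or less positive one; reactants and products keep the structures optimised at B3LYP-D3(BJ)/def2-SVP, where their harmonic frequencies are computed as well; in the zero-point-corrected energy each molecule's electronic energy is raised by the zero-point energy of its harmonic vibrations.

For the reaction energy in electronic energy the calculation returns -23.2 kcal/mol for the difluoromethyl member and -21.4 kcal/mol for the cyano member, so that the difluoromethyl member lies 1.8 kcal/mol lower.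

The difluoromethyl member has a reaction energy of -22.1 kcal/mol in the zero-point-corrected energy, the cyano member one of -20.5 kcal/mol; the difference comes to 1.6 kcal/mol, and the lower value belongs to the difluoromethyl member.

The difference, the cyano member's reaction energy less the difluoromethyl member's, is what a formal exchange would cost or give: the cyano member's reaction forwards together with the difluoromethyl member's backwards.

Between electronic energy and the zero-point-corrected energy the shifts in reaction energy are +1.1 kcal/mol for the difluoromethyl member, +0.9 kcal/mol for the cyano member; the difference reads +1.8 kcal/mol in electronic energy and +1.6 kcal/mol in the zero-point-corrected energy and so changes by 0.2 kcal/mol.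

In this class, where 123 pairs of 113 reactions are counted, 0.2 kcal/mol is the median size of a difference's change, 1.0 kcal/mol that of a reaction energy's shift; in eight pairs out of ten the change is 0.3 kcal/mol or less; ranking is possible in electronic energy for 88 pairs: in the zero-point-corrected energy the ranking comes out the same in 85, opposite in none, too close to call in 3; this pair is one of the pairs counted for the class.

For one more pair from the class, the difference in the zero-point-corrected energy can be put equal to the one in electronic energy, a rule that is off by 0.3 kcal/mol or less eight times out of ten; the lower member stays the lower in 85 of 88 pairs that can be ranked; single reaction energies are shifted at least twice as much, 1.0 kcal/mol against 0.2 kcal/mol in the median; the accuracy of the harmonic treatment is not what these counts test.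

This pair's own difference changes by 0.2 kcal/mol between the two settings, within the rule's 0.3 kcal/mol; in electronic energy as in the zero-point-corrected energy, the lower reaction energy belongs to the difluoromethyl member.

How often such an estimate holds was counted on some computed cases of the class; for further cases it may hold less often.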